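`C[C:3](=O)[C@@:8]1(C)[CH:6]=[CH:7][C:5](c2ccccc2F)=[CH:9]1`

Notes to self, the bonds to make and break: C3-C6 to make, C3-C8 to break, in `C[C:3](=O)[C@@:8]1(C)[CH:6]=[CH:7][C:5](c2ccccc2F)=[CH:9]1>>C[C:3](=O)[C@@H:6]1[C:8](C)=[CH:9][C:5](c2ccccc2F)=[CH:7]1`. As drawn, from left to right, this step is a [1,5]-sigmatropic shift of an acyl group around a cyclopentadiene ring.

The reactant is a ring of five carbons, running C8, C6, C7, C5, C9 and back to C8. C8 is its one saturated ring carbon. It has four carbon neighbours: C6 and C9 in the ring, a methyl carbon, and C3, the carbonyl carbon of the acetyl group. C8 is therefore quaternary, and it is a stereocentre as drawn. The two ring double bonds are C6-C7 and C5-C9, joined through the single bond C7-C5. C6, C7 and C9 each carry one hydrogen. C5 carries the aryl substituent, a phenyl ring with fluorine on the carbon next to the point of attachment.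

Now the changes. The acetyl group stays whole: C3 keeps its methyl and its oxygen, and what changes is the ring atom it is attached to. C3-C8 breaks and C3-C6 forms. C6 is a direct ring neighbour of C8, so the acetyl group ends up one ring position along. Four ring bonds change with that: C6-C7 drops to a single bond, C5-C9 drops to a single bond, C8-C9 rises to a double bond and C7-C5 rises to a double bond. No bond to hydrogen is made or broken, and the fluorine-bearing ring has no bond on the list.

What is new in the product: C6 is now the saturated ring carbon and the stereocentre, bearing its hydrogen and the acetyl group, C8 bears the methyl group alone, and the diene runs C8, C9, C5, C7, with the aryl group on C5.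

Both barriers count from the reactant at its lowest located minimum, at B3LYP-D3(BJ)/def2-SVP, with geometries and harmonic frequencies of that level, as an ideal gas at 298.15 K and 1 atm; in this class one molecule passes through the saddle point. The Gibbs free energy of activation is the electronic barrier plus the changes in zero-point energy and thermal enthalpy, plus the entropy term, which is minus the temperature times the change in entropy. 19.1 kcal/mol in electronic energy, 19.0 kcal/mol in free energy: a correction of -0.1 kcal/mol. Four in five of 145 counted reactions of the class show a correction from -1.4 kcal/mol to +0.1 kcal/mol, median -0.6 kcal/mol; here it lies inside that range. For a further reaction of the class: its electronic barrier less 0.6 kcal/mol, margin 0.8 kcal/mol: enough in at least four of five counted reactions. Here: 18.5 kcal/mol with the median correction, 19.0 kcal/mol by the calculation: 0.5 kcal/mol apart, inside the margin.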